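Note to self, one step to keep: `C1CCC(CC1)[C@H](O)[C@H]1[C@@H:2](O1)C(=O)C1CCCCC1.c12C(=O)[N:6]([O:3])C(=O)c1cccc2>>C1CCCC(C1)C(=O)[C:2]1O[C@H]1[C@@H](O)C1CCCCC1.C1([N:6](C(c2ccccc21)=O)[OH:3])=O`.

The forecaster thought this C2-H2 bond would be a poor donor despite its two neighbours. The forecaster was shown the drawings, the changing bonds, the method and the questions, but no number. The forecaster reasoned that the three-membered ring gives the bond high s-character, so it should be stronger than an ordinary carbon-hydrogen bond beside a ring oxygen or a ketone. The forecaster expected the radical on C2 to stay somewhat pyramidal, and it reasoned that overlap with the carbonyl group and the ring oxygen lone pairs would be only partial. Stabilisation from those neighbours should therefore pay back less than in an open chain. The forecaster reasoned that the oxygen-hydrogen bond made in the hydroxy imide would be only moderately strong. The forecaster argued that a polar mismatch would arise: an electrophilic oxygen radical should attack a hydrogen on a carbon made electron-poor by the acyl group and the ring oxygen. The transition state should then get little charge-transfer help. The forecaster expected loss of zero-point energy in the stretching mode to lower the barrier, and it expected tightening of the partners to raise the free energy a little. The forecaster pictured the hydrogen nearer the oxygen than the carbon at the saddle point.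

In kind, the step is a hydrogen atom transfer to the phthalimide N-oxyl radical.

Energies and coordinates were computed with OrbMol v2 (a neural network potential). The potential was trained to match ωB97M-V/def2-TZVPD. A small network taught on like steps at the potential's target DFT level corrected the electronic energies.

For the energies, barriers are counted from the complex of both partners, in gas-phase free energy (298 K and 1 atm, low modes treated after Grimme).

The calculation arrives at a barrier of 22.9 kcal/mol. The blind guess of 17.0 kcal/mol for the barrier lies 5.9 kcal/mol under the calculated value. The start is one located arrangement of the partners, in one conformer, which need not be the lowest.

Next comes a reaction energy of 10.7 kcal/mol between the minima at either end, where the products stay together as one complex.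

Now the bonds, one side of the transferred hydrogen at a time. In the optimised structures the oxyl group has N6-O3 measuring 1.25 Å at the start of the path, N6-O3 at 1.33 Å at the saddle and N6-O3 at 1.36 Å in the path's last minimum.

The carbon side comes next, with C2-H2 of length 1.09 Å at the path's reactant end and C2-H2 at 1.36 Å in the transition state. The guess of 1.31 Å for C2-H2 is 0.05 Å shorter than the calculated value.

The receiving oxygen shows H2-O3 of length 0.98 Å at the end of the path and H2-O3 at 1.17 Å in the transition structure. The guess of 1.21 Å for H2-O3 is 0.04 Å longer than the calculated value. A hydrogen bond that is not drawn joins the former H2 to a carbonyl oxygen (two bonds from C2) at the end. The thermal terms were taken from the potential without the correction.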